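How high is the barrier when a copper complex takes on an aryl bromide? Turn to the drawing and read it with care, for here you have a bromo benzoxazinone and a copper complex: `O=c1oc(COc2ccc(F)cc2)nc2c[c:4]([Br:1])ccc12.[Cu:2]<-1(<-[n]2ccccc2-c2[n]1cccc2)[N:3]1C(CCC1)=O>>[Cu:2]<-1([Br:1])([c:4]2cc3c(cc2)c(=O)oc(n3)COc2ccc(F)cc2)(<-[n]2c(-c3[n]1cccc3)cccc2)[N:3]1CCCC1=O`

What happens here is the cleavage of an aryl-halogen bond at a neutral copper complex, an oxidative addition. What sits on the metal? In the starting complex Cu2 carries bipyridine and a deprotonated pyrrolidinone. Arrows in the drawing mark ligands that give both electrons of the bond. And what sits on the partner? Br1 is bonded to C4 of a benzene ring, and that ring is fused to a second ring carrying a carbonyl group, a ring oxygen and a ring nitrogen, with a fluorophenoxymethyl arm on the carbon between that oxygen and that nitrogen. Which bonds change? In the drawing Cu2-C4 and Cu2-Br1 form while C4-Br1 breaks. Behind both energies and geometries stands a neural network potential named OrbMol v2. All three points were computed with paired spins, as a singlet. The two drawn molecules lie together as one complex at the start. At the start the aryl halide lies beside the complex and is not bound to Cu2, so the barrier holds its whole approach.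

The forecaster was given the drawing, the kind of step, the method and a note on the starting form, and no number. The forecaster began at the metal, where the anionic amide nitrogen N3, a strong donor, and the chelating bipyridine left Cu2 fairly electron-rich. It judged, however, that copper parted with its filled d shell reluctantly and that the low-lying acceptor orbitals of the bipyridine drained some density away, which made the oxidised state costly. The aryl partner helped, the forecaster reasoned, as the fused ring with its carbonyl and ring nitrogen withdrew electrons from C4 and lowered the antibonding orbital of C4-Br1, while the fluorophenoxy arm was too remote to matter. It expected stacking of the arene beside the complex at the start to add a little to the barrier. It reasoned that bromide, a moderate leaving group, pointed to a concerted saddle point and a substantial climb, though one below that of a chloride. The new Cu2-C4 and Cu2-Br1 bonds were not thought to repay the broken C4-Br1 bond and the oxidation cost, and the crowded end was expected to lie modestly uphill. It judged that an uphill step implied a late saddle point, with Cu2-C4 almost formed and C4-Br1 moderately stretched.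

What did the calculation find? OrbMol v2 aims to copy ωB97M-V/def2-TZVPD; a small network taught at this level on similar steps corrected the electronic energies. The electronic energies hold no zero-point energy. Numbers mean gas-phase electronic energy, counted from the starting form. The climb leads to a saddle point 29.5 kcal/mol above the start. The barrier counts from a single arrangement and conformer of the partners, and a lower one may exist. On the barrier the forecaster said 27.0 kcal/mol, which is 2.5 kcal/mol too low. And the end? The step ends 22.0 kcal/mol above its start. The guess of 9.0 kcal/mol for the end minus the start was 13.0 kcal/mol too low.

Now test the geometry, atom by atom. What happens around the metal? Cu2-Br1 goes from 2.38 Å in the transition state to 2.31 Å at the end. At the saddle point the angle C4-Cu2-Br1 is 60°, at the end 87°. Cu2-N3 goes from 1.95 Å at the saddle to 1.88 Å at the end. The angle N3-Cu2-C4 is 93° at the saddle and 83° at the end. Which bond carries the story of the step? C4-Br1 measures 2.23 Å at the transition state, against 1.90 Å at the start and 2.92 Å at the end. The forecast of 2.18 Å for C4-Br1 at the transition state was 0.05 Å too short. And the new bond at the ring carbon? Cu2-C4 passes from 2.03 Å at the saddle to 1.89 Å at the end. The guess for Cu2-C4 at the saddle point, 2.00 Å, was 0.03 Å too short. Copper holds one nitrogen of the chelating ligand only loosely at the end of this step.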